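The step `C[C:3](/[CH:7]=[C:6](/c1cccnc1)[CH:5]=[CH2:9])=[C:2]=O>>C[C:3]1=[CH:7][C:6](c2cccnc2)=[CH:5][CH2:9][C:2]1=O` has a single bond to make, C2-C9, and as drawn it has none to break. C2 is the ketene carbon that bears oxygen and is bonded to C3; C9 is the methylene end of the chain, bonded to C5. Around the new bond, the drawing moves the double bonds along the chain. C2-C3 drops to a single bond. C3-C7 rises to a double bond. C7-C6 drops to a single bond. C6-C5 rises to a double bond. C5-C9 drops to a single bond. The methyl group stays on C3, the pyridyl group stays on C6, and oxygen remains doubly bonded to C2, now as a ring ketone. The product carries a six-membered carbocycle.

The step drawn here, read from left to right, is a six-electron ring closure of a dienylketene to a cyclohexa-2,4-dienone.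

How high does the saddle point on this path lie? When someone quotes the barrier of this step, what exactly does that number refer to? How far does it move if the geometries stay as they are and only the method used for the energy changes? And where does the path end?

These answers need a stated convention. Unless something else is named, an energy here is an electronic energy at ωB97M-V/def2-TZVP on geometries from B3LYP-D3(BJ)/def2-SVP in the gas phase, and a barrier is counted from the minimum at the reactant end of the path. With that convention in place, the calculation assigns the step a barrier of 10.1 kcal/mol in electronic energy above the minimum at the reactant end of the path at ωB97M-V/def2-TZVP//B3LYP-D3(BJ)/def2-SVP in the gas phase.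

That is one number for one saddle point. In the next comparison the saddle point and both minima keep their geometries, and only the energy evaluation changes. The barrier in electronic energy above the minimum at the reactant end of the path in the gas phase, always with the saddle point and the minima on both sides as optimised at B3LYP-D3(BJ)/def2-SVP, comes to 6.5 kcal/mol at B3LYP-D3(BJ)/def2-SVP, 10.2 kcal/mol at M06-2X/6-311+G(d,p), 10.4 kcal/mol at M06-2X/def2-TZVP and 10.1 kcal/mol at ωB97M-V/def2-TZVP. Set against the level that supplied the geometries, going from B3LYP-D3(BJ)/def2-SVP to M06-2X/6-311+G(d,p)//B3LYP-D3(BJ)/def2-SVP, in electronic energy in the gas phase, raises the barrier, counted from the minimum at the reactant end of the path, by 3.7 kcal/mol. In a second comparison on the same footing, going from B3LYP-D3(BJ)/def2-SVP to M06-2X/def2-TZVP//B3LYP-D3(BJ)/def2-SVP, in electronic energy in the gas phase, raises the barrier, counted from the minimum at the reactant end of the path, by 3.9 kcal/mol.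

That leaves the product end of the path.

The step shows a reaction energy in electronic energy between the minima at the two ends of the path at B3LYP-D3(BJ)/def2-SVP in the gas phase that comes to -32.8 kcal/mol.

The path has a reaction energy in electronic energy between the minima at the two ends of the path at ωB97M-V/def2-TZVP//B3LYP-D3(BJ)/def2-SVP in the gas phase that comes to -33.3 kcal/mol.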